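What barrier does the step `COC(=O)[c:8]1c(=O)o[cH:1][cH:5][cH:6]1.C=CC[CH:3]=[CH2:7]>>C=CC[C@@H:3]1[C@@H:1]2OC(=O)[C@@:8](C(=O)OC)([CH:6]=[CH:5]2)[CH2:7]1` have in each of two kinds of calculation on one set of geometries, where does it stand among the steps of its class, and what is to be allowed for on a next step?

The step drawn here, read from left to right, is a Diels-Alder reaction of a 2-pyrone with an alkene.

Two bonds have to be made, C8-C7 and C1-C3, and no bond breaks outright. In the same step C7-C3 drops to a single bond, C8-C6 and C5-C1 each drop to a single bond, and C6-C5 rises to a double bond.

The pyrone is a ring of six atoms: C8, C6, C5, C1, the ring oxygen and the ring carbonyl carbon. The four carbons C8, C6, C5 and C1 form the diene, and its ends are C8 and C1. C8 carries the methyl ester group and is bonded to the ring carbonyl carbon. C1 carries one hydrogen and is bonded to the ring oxygen. C6 and C5 carry one hydrogen each.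

The alkene is a chain of five carbons with a double bond at each end. Its reacting double bond is C7-C3: C7 is a methylene end, and C3 carries one hydrogen and an allyl group. The double bond of that allyl group is drawn unchanged in the product.

The product holds a new all-carbon ring of six atoms, closed by the two new bonds, and the ring oxygen and carbonyl carbon form a lactone bridge between C1 and C8. C8 now bears the ester group on a fully substituted carbon, and C3 keeps its allyl group.

On geometries from B3LYP-D3(BJ)/def2-SVP throughout: electronic energies in the gas phase, with barriers from the separated molecules.

This step's barrier reads 15.4 kcal/mol at B3LYP-D3(BJ)/def2-SVP and 19.8 kcal/mol at ωB97M-V/def2-TZVP, a move by +4.4 kcal/mol.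

Eight of ten of the 36 steps of its class computed alike show a move between +3.9 kcal/mol and +6.6 kcal/mol, with a median of +4.8 kcal/mol: this step lies inside that span.

In eight of ten or more of these steps the class's median, added to the barrier at B3LYP-D3(BJ)/def2-SVP, gave the barrier at ωB97M-V/def2-TZVP to within 1.8 kcal/mol: on a next step of the class computed alike allow for that much.

On this step itself 15.4 kcal/mol with the median added gives 20.2 kcal/mol, 0.4 kcal/mol from the 19.8 kcal/mol at ωB97M-V/def2-TZVP: within that allowance; without the median added the miss is 4.4 kcal/mol; this step is itself among the 36 steps counted.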